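What becomes of this chlorinated ring ketone, and how high is the barrier on its way?

Begin with the groups at the reacting atoms, in `C[C@@H:9]1[CH:8]=[C:5](Cl)[CH2:6][C:1]1=[O:7]>>C/[CH:9]=[CH:8]/[C:5](Cl)=[CH2:6].[C-:1]#[O+:7]`: the carbonyl carbon C1 bears O7 and stands between C9 and C6.

As drawn, from left to right, this step is a cheletropic loss of carbon monoxide from a cyclic ketone to a diene.

Take the reactant piece by piece. It holds a ring of five carbon atoms, running C1, C9, C8, C5, C6 and back to C1. C9 carries a methyl group and one hydrogen, and it is the one stereocentre of the molecule. C8 carries one hydrogen. C5 carries the chlorine, and a ring double bond joins it to C8. C6 is a methylene group with two hydrogens. On one side of the carbonyl group, then, stands a carbon with a methyl group; on the other stands a methylene carbon, and the carbon with the chlorine lies one atom further along the ring.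

Now the bonds. C1 has two bonds into the ring, and both are lost: C9-C1 breaks, and C6-C1 breaks. C9-C8 rises to a double bond. C5-C6 rises to a double bond. C8-C5 drops to a single bond. C1-O7 rises to a triple bond. No bond forms between atoms that were apart in the reactant, no hydrogen moves, and the bond to chlorine stays as drawn.

What is new on the right is an open chain and a small molecule. The chain `[CH2:6]=[C:5](Cl)/[CH:8]=[CH:9]/C` is a diene with a methylene end at C6 and the methyl group on C9, and its double bond between C9 and C8 is drawn trans. The small molecule `[C-:1]#[O+:7]` is carbon monoxide, in which C1 bears O7 alone, with a formal negative charge on C1 and a formal positive charge on O7.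

Counted from the reactant at its lowest located minimum; in this class one molecule passes through the saddle point; all at B3LYP-D3(BJ)/def2-SVP, geometries and harmonic frequencies too, as an ideal gas at 298.15 K and 1 atm.

A Gibbs free energy of activation adds to the electronic barrier the changes in zero-point energy, thermal enthalpy and, times minus the temperature, entropy.

51.6 kcal/mol in electronic energy, 48.3 kcal/mol in free energy: a correction of -3.3 kcal/mol.

By itself the entropy term is -1.1 kcal/mol: on one molecule's way to the saddle point, translation and nearly all rotation stay as they were.

Four in five of 383 counted reactions of the class show a correction from -3.6 kcal/mol to -2.4 kcal/mol, median -3.0 kcal/mol; here it lies inside that range.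

Taking 3.0 kcal/mol off the electronic barrier of each of these reactions gave the one in free energy to within 0.6 kcal/mol in at least four cases in five: the margin to keep.

Here: 51.6 kcal/mol less 3.0 kcal/mol leaves 48.6 kcal/mol, against 48.3 kcal/mol computed: 0.3 kcal/mol apart, inside the margin.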